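`C[Si](C)(C)[C:1]1=[CH:3][CH2:9][S:2](=O)(=O)[C@H:6]1C`

How high is the barrier of this step, and how far does the number differ from one level of theory to another?

Start with the ring as drawn. It has five atoms: C1, C3, C9, S2 and C6. C1 carries the trimethylsilyl group and is doubly bonded to C3. C6, the neighbour of C1, carries a methyl group and one hydrogen. S2 carries two oxygens and stands between C6 and the methylene carbon C9. Now look at both sides of the step: `C[Si](C)(C)[C:1]1=[CH:3][CH2:9][S:2](=O)(=O)[C@H:6]1C>>C[Si](C)(C)/[C:1](=[CH:6]\C)[CH:3]=[CH2:9].O=[S:2]=O`.

As drawn, from left to right, this step is a cheletropic loss of sulfur dioxide from a 3-sulfolene to a diene.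

Compare the two sides atom by atom. C6-S2 breaks, and C9-S2 breaks. S2 leaves with its two oxygens. C6-C1 rises to a double bond, C3-C9 rises to a double bond, and C1-C3 drops to a single bond.

The saddle point and the minima on both sides were optimised at B3LYP-D3(BJ)/def2-SVP, and every other level is a single point on those geometries. Two questions are open. How high does the saddle point stand above the reactant, and what energy separates the two sides of the step?

The level is B3LYP-D3(BJ)/def2-SVP in the gas phase and the energies are given in electronic energy, unless something else is named; a barrier is counted from the reactant at its lowest located minimum. For this saddle point the calculation gives a barrier of 19.9 kcal/mol in electronic energy above the reactant at its lowest located minimum at B3LYP-D3(BJ)/def2-SVP in the gas phase. For the whole step it gives a reaction energy in electronic energy between the separate, relaxed molecules of the two sides at B3LYP-D3(BJ)/def2-SVP in the gas phase that comes to 15.0 kcal/mol.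

Three of the other levels use one functional with three basis sets, so take them one basis set after another. The first single point yields a barrier of 30.5 kcal/mol in electronic energy above the reactant at its lowest located minimum at M06-2X/6-31G(d)//B3LYP-D3(BJ)/def2-SVP in the gas phase. For the two sides it yields a reaction energy in electronic energy between the separate, relaxed molecules of the two sides at M06-2X/6-31G(d)//B3LYP-D3(BJ)/def2-SVP in the gas phase that comes to 22.0 kcal/mol. Set against B3LYP-D3(BJ)/def2-SVP, M06-2X/6-31G(d)//B3LYP-D3(BJ)/def2-SVP raises the barrier, counted from the reactant at its lowest located minimum, by 10.5 kcal/mol, both in electronic energy in the gas phase.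

With the second basis set we find a barrier of 28.7 kcal/mol in electronic energy above the reactant at its lowest located minimum at M06-2X/6-311+G(d,p)//B3LYP-D3(BJ)/def2-SVP in the gas phase. The two sides show a reaction energy in electronic energy between the separate, relaxed molecules of the two sides at M06-2X/6-311+G(d,p)//B3LYP-D3(BJ)/def2-SVP in the gas phase that comes to 20.1 kcal/mol. Set against B3LYP-D3(BJ)/def2-SVP, M06-2X/6-311+G(d,p)//B3LYP-D3(BJ)/def2-SVP raises the barrier, counted from the reactant at its lowest located minimum, by 8.8 kcal/mol, both in electronic energy in the gas phase.

The third basis set brings a barrier of 32.0 kcal/mol in electronic energy above the reactant at its lowest located minimum at M06-2X/def2-TZVP//B3LYP-D3(BJ)/def2-SVP in the gas phase. Its two sides show a reaction energy in electronic energy between the separate, relaxed molecules of the two sides at M06-2X/def2-TZVP//B3LYP-D3(BJ)/def2-SVP in the gas phase that comes to 22.6 kcal/mol. Set against B3LYP-D3(BJ)/def2-SVP, M06-2X/def2-TZVP//B3LYP-D3(BJ)/def2-SVP raises the barrier, counted from the reactant at its lowest located minimum, by 12.1 kcal/mol, both in electronic energy in the gas phase.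

One level remains, and it uses another functional. On the same saddle point the calculation reaches a barrier of 29.1 kcal/mol in electronic energy above the reactant at its lowest located minimum at ωB97X-D/def2-SVP//B3LYP-D3(BJ)/def2-SVP in the gas phase. Between the two sides we have a reaction energy in electronic energy between the separate, relaxed molecules of the two sides at ωB97X-D/def2-SVP//B3LYP-D3(BJ)/def2-SVP in the gas phase that comes to 18.5 kcal/mol. Set against B3LYP-D3(BJ)/def2-SVP, ωB97X-D/def2-SVP//B3LYP-D3(BJ)/def2-SVP raises the barrier, counted from the reactant at its lowest located minimum, by 9.2 kcal/mol, both in electronic energy in the gas phase.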